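In `C[N-:3][N+:5]#[C:9]C(F)(F)F.CC[C:6](C)=[CH2:1]>>CC[C@:6]1(C)[N:3](C)[N:5]=[C:9](C(F)(F)F)[CH2:1]1` the bonds to make are C9-C1 and N3-C6. Nothing breaks outright: no atom leaves, no hydrogen moves, and every atom on the left turns up in the one product. The rest is a matter of bond order within bonds that stay. C1-C6 drops to a single bond. C9-N5 drops to a double bond: it is drawn triple on the left and double in the ring. N3-N5 is a single line on both sides as drawn.

Now the partners, so I don't mix them up when I come back to these notes. `C[N-:3][N+:5]#[C:9]C(F)(F)F` is a three-atom chain, C9, N5, N3, with the formal plus charge on N5 and the formal minus charge on N3. N3 carries a methyl group and C9 carries the trifluoromethyl group. The alkene `[CH2:1]=[C:6](C)CC` has C1 as a methylene end, and C6 carries a methyl group and an ethyl group.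

Which end goes to which? The product `CC[C@@:6]1(C)[CH2:1][C:9](C(F)(F)F)=[N:5][N:3]1C` answers that from the drawing: N3 is bonded to C6, and C9 is bonded to C1. Both ends of the chain meet both ends of the alkene, so a five-membered ring closes, and going round it I read N3, N5, C9, C1, C6. Neither nitrogen carries a formal charge in the drawn product. C1 keeps both its hydrogens and is now a ring methylene between C9 and C6. C6 now holds four different groups, methyl, ethyl, N3 and C1, so it is a stereocentre, drawn with one handedness.

At the saddle point the reacting atoms N3, N5, C9, C1 and C6 form a ring of five atoms. What does it cost to reach it?

Each number in a solvent rests on single points at the gas-phase geometries, in electronic energy at B3LYP-D3(BJ)/def2-SVP, and is set against the gas phase; the barrier is counted from the complex of the two partners; up to 0.5 kcal/mol counts as about the same. The calculation gives a barrier of 8.2 kcal/mol in the gas phase. The conductor-like model raises the barrier by 1.2 kcal/mol in acetonitrile and raises it by 0.7 kcal/mol in toluene. SMD raises the barrier by 1.1 kcal/mol in acetonitrile and raises it by 0.5 kcal/mol in toluene: the second counts as about the same as in the gas phase. Which of the two continuum models is used, the conductor-like one or SMD, moves the barrier by no more than 0.5 kcal/mol for either solvent. The charges are IAO charges. The labelled atoms are N3, N5 and C9 of the chain and C1 and C6 of the alkene: C9-C1 and N3-C6 form at them, C1-C6 drops to a single bond and C9-N5 drops to a double bond. At the transition state the labelled atoms bear 0.11 e less charge, signs aside, than at the reactant end of the path. Of every 100 steps computed alike whose labelled atoms bear over 0.10 e less charge, signs aside, at the transition state, acetonitrile in the conductor-like model lowers the barrier in 31, leaves it about the same in 36 and raises it in 33: this step is one of the 33 with the higher barrier; in SMD acetonitrile raises this step's barrier.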